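Bonds to make and break in `CC(=O)[C:1]#[N+:8][N-:3]C.FC(F)(F)[C:5]#[CH:7]>>CC(=O)[c:1]1[n:8][n:3](C)[c:5](C(F)(F)F)[cH:7]1`: C1-C7 and N3-C5 are the two that form, and every atom of both molecules stays in the product. As drawn, from left to right, this step is a 1,3-dipolar cycloaddition of a nitrile imine to an alkyne.

The nitrile imine is `C[N-:3][N+:8]#[C:1]C(C)=O`. Its reacting chain runs C1, N8, N3. C1 is triple-bonded to N8 and carries an acetyl group, N8 has the formal plus charge, and N3 has the formal minus charge and carries a methyl group. The alkyne is `[CH:7]#[C:5]C(F)(F)F`, with a terminal triple bond between C7 and C5. C7 carries the hydrogen and C5 carries the trifluoromethyl group.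

The ends of the chain are C1 and N3, so those are the two atoms that take new partners. The drawing fixes the pairing: C1 goes to C7, the alkyne carbon with the hydrogen, and N3 goes to C5, the alkyne carbon with the trifluoromethyl group. N8 gains no new partner and stays between C1 and N3. In a Kekulé drawing of the product, C1-N8 drops to a double bond, and C7-C5 drops to a double bond as well. The formal charges on N8 and N3 are gone.

The product is `CC(=O)[c:1]1[cH:7][c:5](C(F)(F)F)[n:3](C)[n:8]1`, a pyrazole, and what is new in it is the five-membered ring closed by the two new bonds. C1 keeps its acetyl group, N3 its methyl group, C5 its trifluoromethyl group and C7 its hydrogen.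

The geometries come from B3LYP-D3(BJ)/def2-SVP; the barriers, electronic energies in the gas phase, count from the complex of the two partners. From the separated molecules this step's barrier at B3LYP-D3(BJ)/def2-SVP reads -2.1 kcal/mol: the minus sign means that the saddle point lies below them; they first bind to a complex 8.9 kcal/mol below them, and from that complex the barriers here are counted. The depth of the complex is no sharp number here: in a double-zeta basis close partners borrow each other's basis functions, and that lowers both the complex and the transition state by a few kcal/mol against the separated molecules. 6.8 kcal/mol at B3LYP-D3(BJ)/def2-SVP, 8.1 kcal/mol at ωB97M-V/def2-TZVP: this step's barrier moves by +1.3 kcal/mol between the two. Its class, 153 steps computed alike, has a median of +1.8 kcal/mol for that change, with eight of ten from +0.7 kcal/mol to +2.9 kcal/mol: this step lies inside that span. In eight of ten or more of these steps the class's median, added to the barrier at B3LYP-D3(BJ)/def2-SVP, gave the barrier at ωB97M-V/def2-TZVP to within 1.1 kcal/mol: on a next step of the class computed alike allow for that much. This step's own sum, 8.6 kcal/mol, misses its barrier at ωB97M-V/def2-TZVP by 0.5 kcal/mol: within the allowance; with nothing added the two barriers lie 1.3 kcal/mol apart; this step is one of the 153 steps counted.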